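`C[C:1]1=[C:6](C(F)(F)F)[C@H:3]2[C:2](=O)[O:10][C@@H:7]1[C:9](C(F)(F)F)=[CH:4]2>>O=[C:2]=[O:10].C[c:1]1[cH:7][c:9](C(F)(F)F)[cH:4][cH:3][c:6]1C(F)(F)F`

`CO[C:9]1=[CH:4][C@H:3]2[C:2](=O)[O:10][C@@H:7]1[C:1](C)=[C:6]2C(F)(F)F>>CO[c:9]1[cH:4][cH:3][c:6](C(F)(F)F)[c:1](C)[cH:7]1.O=[C:2]=[O:10]`

Read from left to right, both reactions drawn here are of one class: each is a retro-Diels-Alder loss of carbon dioxide from the bicyclic adduct of a 2-pyrone and an alkyne.

The single change between the two structures is the group on C9: the trifluoromethyl member carries a trifluoromethyl group there, the methoxy member a methoxy group. Everything else is common to both reactants. Each is a bicyclic lactone: a six-membered carbon ring of C1, C6, C3, C4, C9 and C7, with C3 and C7 as bridgeheads, spanned by a bridge of the carbonyl carbon C2 and the ring oxygen O10. C1 bears a methyl group and C6 a trifluoromethyl group.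

In both reactions two bonds break, C3-C2 and C7-O10, and no bond forms between atoms that stand apart in the reactant. The bridge leaves as carbon dioxide, in which O10-C2 rises to a double bond. In the carbon ring, C3-C4, C3-C6, C9-C7 and C7-C1 gain double-bond character, and C4-C9 and C6-C1, drawn double in the reactant, become bonds of a benzene ring. C9 takes part in neither broken bond: the changed group sits on an atom next to C7, one end of the broken C7-O10. The products are carbon dioxide and a benzene with three substituents: methyl on C1, trifluoromethyl on C6, and on C9 the group of the member, a second trifluoromethyl group or a methoxy group.

The geometries come from B3LYP-D3(BJ)/def2-SVP for both kinds of energy, the harmonic frequencies from the same level; every barrier below is computed at B3LYP-D3(BJ)/def2-SVP in the gas phase; two barriers that lie 1.0 kcal/mol or less apart count as too close to call; either member's barrier starts from the reactant at its lowest located minimum; to get the zero-point-corrected energy, the harmonic vibrations' zero-point energy is added to the electronic energy. The trifluoromethyl member comes to a barrier of 18.1 kcal/mol in electronic energy, the methoxy member to one of 19.1 kcal/mol; at 1.0 kcal/mol apart the two are too close to call. In the zero-point-corrected energy the barrier is 16.0 kcal/mol for the trifluoromethyl member and 17.1 kcal/mol for the methoxy member; between the two lies a gap of 1.1 kcal/mol, the trifluoromethyl member being the lower. From electronic energy to the zero-point-corrected energy the trifluoromethyl member's barrier moves by -2.1 kcal/mol and the methoxy member's by -2.0 kcal/mol: the gap (the methoxy member's barrier less the trifluoromethyl member's) goes from +1.0 kcal/mol to +1.1 kcal/mol and so moves by 0.1 kcal/mol. For the 329 pairs counted in this class, which 247 reactions make up, by size, the median move is 1.7 kcal/mol for a barrier and 0.1 kcal/mol for a gap, and eight gaps of ten move by 0.2 kcal/mol or less; of the 129 pairs with a called gap in electronic energy the order is the same in the zero-point-corrected energy for 123, the other way round for none and too close to call for 6; this pair is among those counted. When a further pair of the class is taken up, the estimate of the gap in the zero-point-corrected energy is the gap in electronic energy, to within 0.2 kcal/mol in eight cases of ten; a single barrier is another matter: its median move, 1.7 kcal/mol, is at least twice the gap's, 0.1 kcal/mol; the 0.2 kcal/mol comes from the spread of the gaps' moves and says nothing of the error of the harmonic treatment. This pair's gap moves by 0.1 kcal/mol, within the allowance of 0.2 kcal/mol; in electronic energy the two are too close to call; in the zero-point-corrected energy the trifluoromethyl member has the lower barrier.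

How often such an estimate holds was counted on some computed cases of the class; for further cases it may hold less often.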